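`CC(C)(C)O[C:3](=[CH2:8])[CH-:5][N+:4](C)=[CH2:7]`

In the reactant a tert-butoxy group sits on C3 and a methyl group on N4, and the reaction as drawn is `CC(C)(C)O[C:3](=[CH2:8])[CH-:5][N+:4](C)=[CH2:7]>>CC(C)(C)O[C:3]1=[CH:5][N:4](C)[CH2:7][CH2:8]1`. As drawn, from left to right, this step is a 1,5-electrocyclisation of a C-vinyl azomethine ylide. The reacting atoms of `[CH2:8]=[C:3]([CH-:5][N+:4](=[CH2:7])C)OC(C)(C)C` form an open chain of five atoms, C8, C3, C5, N4 and C7 in that order, with a methylene group at each end. C8 is the terminal carbon of the C3-C8 double bond, and C7 is the terminal carbon of the N4-C7 double bond; each bears two hydrogens and no other substituent. C3 carries the oxygen of the tert-butoxy group, whose other bond runs to a carbon with three methyl groups. C5 lies between C3 and N4, bears one hydrogen and carries a formal negative charge. N4 carries a formal positive charge and is bonded to C5, C7 and its methyl group. These two charges stand on neighbouring atoms, and the molecule is neutral overall. Bonding C7 to C8 joins the two ends of the chain: C7-C8 forms as the new bond. In the same step C5-C3 rises to a double bond, while N4-C7 and C3-C8 each drop to a single bond. The product `C[N:4]1[CH:5]=[C:3](OC(C)(C)C)[CH2:8][CH2:7]1` has a new five-membered ring, closed through C7-C8, with its one double bond at C5-C3 and no formal charge; C7 and C8 are now ring methylene groups, C5 bears its hydrogen, and C3 bears the tert-butoxy group. Geometries from B3LYP-D3(BJ)/def2-SVP; on them electronic energies in the gas phase, barriers from the reactant at its lowest located minimum. At B3LYP-D3(BJ)/def2-SVP this step's barrier is 10.1 kcal/mol, at B3LYP-D3(BJ)/def2-TZVP 10.9 kcal/mol: a move by +0.8 kcal/mol. In its class, 93 steps computed alike, the same change comes to +0.5 kcal/mol in the median and to between +0.3 kcal/mol and +1.0 kcal/mol in eight of ten: this step lies inside that span. The class's median move, +0.5 kcal/mol, is small: what counts on a next step of this class computed alike is the allowance: the barrier at B3LYP-D3(BJ)/def2-SVP with the median added came within 0.5 kcal/mol of the barrier at B3LYP-D3(BJ)/def2-TZVP in eight of ten or more of these steps. This step's own sum, 10.6 kcal/mol, misses its barrier at B3LYP-D3(BJ)/def2-TZVP by 0.3 kcal/mol: within the allowance; without the median added the miss is 0.8 kcal/mol; this step is itself among the 93 steps counted.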